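Shown `CCC[C:3](COC/[CH:5]=[CH:1]/[CH:4]=[CH2:8])=[CH2:2]>>CCC[C@:3]12COC[C@H:5]1[CH:1]=[CH:4][CH2:8][CH2:2]2`, the forecaster thought of a diene tied through a short tether to a lone alkene.

As drawn, from left to right, this step is an intramolecular Diels-Alder reaction.

The drawing is easy to read. C5, C1, C4 and C8 make up the diene, with its double bonds drawn at C1-C5 and C8-C4. C2-C3 is the lone alkene. C3 also bears a propyl group and the ether tether, which runs back to C5 through three atoms. C8-C2 and C5-C3 form, C4-C1 rises to a double bond, and C8-C4, C1-C5 and C2-C3 each drop to a single bond. The product has a six-membered carbon ring fused to a five-membered ring that holds the oxygen.

The forecaster reasoned that the alkene has no activating group, so the electronic drive should be weak. It expected a barrier typical of an unactivated partner, lowered somewhat by the tether. The forecaster then looked at the two new bonds and expected them to be clearly unequal. It reasoned that C3, with the propyl group and the tether on it, would be the harder carbon to approach. C8 and C2 are both unsubstituted ends, and the forecaster thought that bond should run ahead. The forecaster assumed the short tether would pull C5 toward C3 without overcoming that preference. It expected C8-C2 to be the shorter of the two at the transition state. The forecaster pictured the diene only partly flattened toward the new ring, and it concluded that the transition state would be central.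

Now to the calculation. For the energies that come next, the level is ωB97M-V/def2-TZVP//B3LYP-D3(BJ)/def2-SVP in the gas phase, the energies are given in electronic energy and a barrier is counted from the reactant at its lowest located minimum, unless something else is named. The path has a single stage, and the saddle point on it has a single imaginary frequency of 467i cm-1.

The height of that saddle point comes next, level by level. The barrier in electronic energy above the reactant at its lowest located minimum in the gas phase, always with the saddle point and the minima on both sides as optimised at B3LYP-D3(BJ)/def2-SVP, comes to 22.7 kcal/mol at B3LYP-D3(BJ)/def2-SVP, 21.5 kcal/mol at PBE0-D3(BJ)/def2-TZVP, 26.3 kcal/mol at ωB97X-D/def2-SVP, 28.1 kcal/mol at ωB97X-D/def2-TZVP and 27.1 kcal/mol at ωB97M-V/def2-TZVP. The blind forecast of 27.0 kcal/mol for the barrier in electronic energy above the reactant at its lowest located minimum at ωB97M-V/def2-TZVP//B3LYP-D3(BJ)/def2-SVP in the gas phase turned out 0.1 kcal/mol too low, which counts as a hit.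

What of solvent? Going from the gas phase to the SMD (solvation model based on density) continuum model of acetonitrile at B3LYP-D3(BJ)/def2-SVP, in electronic energy, moves the barrier, counted from the reactant at its lowest located minimum, by 0.1 kcal/mol: the two values count as about the same. Toluene is the other case: going from the gas phase to the SMD (solvation model based on density) continuum model of toluene at B3LYP-D3(BJ)/def2-SVP, in electronic energy, moves the barrier, counted from the reactant at its lowest located minimum, by 0.1 kcal/mol: the two values count as about the same. Over the whole step, the calculation gives a -38.1 kcal/mol reaction energy at ωB97M-V/def2-TZVP//B3LYP-D3(BJ)/def2-SVP in the gas phase, in electronic energy, between the reactant and the product, each at its lowest located minimum.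

Back to the geometry of the saddle point, bond by bond. The optimised structure has C8-C2 measuring 2.18 Å at the transition state. The forecast of 2.15 Å for C8-C2 turned out 0.03 Å too short, which counts as a hit. The other new bond appears there as C5-C3 measuring 2.35 Å. The forecast of 2.40 Å for C5-C3 turned out 0.05 Å too long, which counts as a hit. For scale, the finished rings have C8-C2 measuring 1.53 Å at the product end of the path and C5-C3 measuring 1.55 Å.

Lengths alone give only part of the structure, and the electrons give the rest. Charges are IAO charges and bond orders are Wiberg bond orders in the IAO basis, at B3LYP-D3(BJ)/def2-SVP. The saddle point shows a bond order of 0.41 for C8-C2 at the transition state and a bond order of 0.29 for C5-C3. Along the diene chain it shows a bond order of 1.37 for C4-C1, a bond order of 1.48 for C8-C4 and a bond order of 1.51 for C1-C5. The alkene has a bond order of 1.50 for C2-C3.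

The carbons of the new bond at the chain ends can be followed too. The reactant end of the path has C8 with a charge of -0.28 e at the reactant end of the path and C2 with a charge of -0.31 e. The saddle point has C8 with a charge of -0.24 e at the transition state and C2 with a charge of -0.27 e.

The motion across the saddle point divides as well. Of the stretching of the two forming bonds in the imaginary mode, C8-C2 makes up 66%.

How far have the new bonds come? C8-C2 has made 40% of its change in bond order at the transition state. C5-C3 has made 29% of its change in bond order. On average the two forming bonds stand at 35% of their change in bond order. The pair has a synchronicity of 0.84 at the transition state. The blind forecast that the transition state would be central does not hold: the saddle point is early.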